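`C=C[C:4]#[N+:7][O-:1].COC[C:2]#[CH:9]>>C=C[c:4]1[n:7][o:1][c:2](COC)[cH:9]1`

`C[C:4]#[N+:7][O-:1].COC[C:2]#[CH:9]>>COC[c:2]1[o:1][n:7][c:4](C)[cH:9]1`

Taken from left to right as drawn, each of the two reactions is a 1,3-dipolar cycloaddition of a nitrile oxide to an alkyne.

Same in both: the alkyne partner, with its triple bond C9-C2, a hydrogen on C9 and the methoxymethyl group on C2, and the nitrile oxide chain of C4, N7 and O1, drawn with a positive formal charge on N7 and a negative one on O1. The left-hand side of the vinyl member is the nitrile oxide with a vinyl group on C4, plus the alkyne. The left-hand side of the methyl member is the nitrile oxide with a methyl group on C4, plus that same alkyne. The right-hand side of each is one molecule, a five-membered ring of O1, N7, C4, C9 and C2, drawn with no formal charges. New on the right in both members: the bonds C4-C9 and O1-C2. No pair of atoms bonded on the left is separated on the right. What is gone is the two triple bonds, C4-N7 and C9-C2; both atom pairs are ring neighbours on the right. The one group changed is the substituent on C4: vinyl in one member, methyl in the other. On both sides it is bonded directly to C4, an atom whose bonds change.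

Reactants and products keep their gas-phase structures, and the solvent model is applied to these in a single-point calculation; one definition serves both members: right-hand side less left-hand side, taken between the separate, relaxed molecules of the two sides; only the medium changes; the reaction energies stay electronic and at B3LYP-D3(BJ)/def2-SVP; lower means more negative or less positive, and a lower member is named only where the two differ by more than 1.0 kcal/mol.

The vinyl member's reaction energy in the gas phase amounts to -82.6 kcal/mol, the methyl member's to -82.6 kcal/mol: to the tenth the two values agree, too close to call.

In a conductor-like polarizable continuum model of acetonitrile the reaction energy of the vinyl member is -80.9 kcal/mol and that of the methyl member -79.7 kcal/mol; the two differ by 1.2 kcal/mol, with the vinyl member the lower.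

Subtracting the vinyl member's reaction energy from the methyl member's gives the energy of a formal exchange: the methyl member's reaction forwards, the vinyl member's backwards.

The vinyl member's reaction energy shifts by +1.7 kcal/mol between the gas phase and the conductor-like model of acetonitrile; the methyl member's shifts by +2.9 kcal/mol; the difference between the two changes by 1.2 kcal/mol, from 0.0 kcal/mol to +1.2 kcal/mol.

The count for this class covers 101 pairs built from 82 reactions: the median sizes are 2.1 kcal/mol for the shift of a reaction energy and 0.4 kcal/mol for the change of a difference; in eight pairs out of ten the change stays at 0.9 kcal/mol or less; 61 pairs can be ranked in the gas phase, and in the conductor-like model of acetonitrile the ranking is unchanged in 55, reversed in none and lost, as too close, in 6; this pair is one of the pairs counted for the class.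

For one more pair from the class, the difference in the conductor-like model of acetonitrile can be put equal to the one in the gas phase, a rule that is off by 0.9 kcal/mol or less eight times out of ten; the ranking is kept in 55 of 61 ranked pairs; one reaction energy alone shifts by 2.1 kcal/mol in the median, at least double the 0.4 kcal/mol of a difference; whether the continuum model is right in itself, these counts do not say.

This pair: a change of 1.2 kcal/mol in the difference, outside the 0.9 kcal/mol that covers eight pairs in ten; no ranking can be given in the gas phase; in the conductor-like model of acetonitrile the vinyl member is the lower.

How often such an estimate holds was counted on some computed cases of the class; for further cases it may hold less often.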